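I start with what is drawn. The reactant is `C#C[N+:3](C)([O-:6])[CH3:2]`. N3 carries four groups: an ethynyl group, two methyl groups, and the oxide O6. N3 has a formal positive charge, O6 a formal negative one, and the two are directly bonded. C2 is one of the methyl carbons on N3.

The product is `C#C[N:3](C)[O:6][CH3:2]`. Here C2 sits on O6, and both formal charges are gone. So the bookkeeping is short. C2-N3 breaks. C2-O6 forms. The methyl group moves from nitrogen to the neighbouring oxygen, while N3 and O6 stay joined throughout. The ethynyl group and the other methyl group remain on N3 as spectators.

Now the questions. Does the methyl group leave and return, or does it cross in one go? On this, the path has a single stage.

How stretched is the old bond, and how close is the new partner, at the top? I need a reference, and the optimised reactant has a C2-N3 distance of 1.51 Å at the reactant end of the path. The saddle point shows C2-O6 at 1.91 Å and C2-N3 at 1.80 Å at the transition state. For the new bond the end value is a C2-O6 distance of 1.41 Å at the product end of the path.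

How far has each bond come in electronic terms? A convention is needed: by bond order is meant the Wiberg bond order in the IAO basis, by charge the IAO charge, at B3LYP-D3(BJ)/def2-SVP. I find C2-N3 with a bond order of 0.50 at the transition state and C2-O6 with a bond order of 0.38. As an overall measure, the two forming and breaking bonds have made 40% of their change in bond order on average. Where does that place the saddle point between the two ends? In the calculation, the transition state is early.

Do the formal charges fade on the way? For nitrogen I set N3 with a charge of 0.29 e at the reactant end of the path beside N3 with a charge of 0.09 e at the transition state. For oxygen I set O6 with a charge of -0.68 e at the reactant end of the path beside O6 with a charge of -0.55 e at the transition state.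

Only now the energies. The convention: energies are given in electronic energy at M06-2X/def2-TZVP//B3LYP-D3(BJ)/def2-SVP in the gas phase, unless something else is named, and a barrier is counted from the minimum at the reactant end of the path. How high is the climb for a methyl group held between two adjacent atoms? The computed answer is a 54.8 kcal/mol barrier in electronic energy above the minimum at the reactant end of the path at M06-2X/def2-TZVP//B3LYP-D3(BJ)/def2-SVP in the gas phase. And where does the step end? The calculation gives a reaction energy of -23.0 kcal/mol in electronic energy between the minima at the two ends of the path at M06-2X/def2-TZVP//B3LYP-D3(BJ)/def2-SVP in the gas phase.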